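The question is which bonds change in `Cl[C:1](=[CH2:5])/[CH:3]=[CH:6]\[CH3:8]>>Cl/[C:1]([CH3:5])=[CH:3]/[CH:6]=[CH2:8]` and what barrier this step has.

H8-C5 forms and H8-C8 breaks. These are the two bonds made and broken outright, and they share one hydrogen, H8, which leaves C8 and ends on C5. Everything else in the step is a change of bond order along the carbon chain, and that chain is the next thing to read.

The reactant `[CH2:5]=[C:1](Cl)/[CH:3]=[CH:6]\[CH3:8]` has five carbons in a row: C5, C1, C3, C6, C8. C5 is a methylene end, joined by a double bond to C1. C1 carries the chlorine and a single bond to C3. C3 and C6 each carry one hydrogen and share the second double bond, drawn with C1 and C8 on the same side. C8 is a methyl carbon, and H8 is one of its three hydrogens.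

Walking along the chain from C8 to C5, the bonds alternate: C8-C6 rises to a double bond, C6-C3 drops to a single bond, C3-C1 rises to a double bond, and C1-C5 drops to a single bond. This is a count of valences between the two drawn ends and says nothing about timing. Every carbon keeps four bonds: C8 gives up H8 and takes a double bond to C6, and C5 takes H8 and keeps a single bond to C1.

The product `[CH2:8]=[CH:6]/[CH:3]=[C:1](\[CH3:5])Cl` holds the same atoms in a new arrangement. C5 is now a methyl carbon on C1, and C8 is a methylene end on C6. The chlorine stays on C1, which now carries a double bond to C3, drawn with C5 and C6 on the same side. The two ends of the chain have traded roles.

What remains is the height of the barrier for this passage of one hydrogen along the chain.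

No structure was relaxed in a solvent: each number there rests on single points at the gas-phase geometries and is set against the gas phase; energies are electronic, at B3LYP-D3(BJ)/def2-SVP, the barrier counted from the minimum at the reactant end of the path; 0.5 kcal/mol or less counts as about the same. For the passage of H8 from C8 to C5, the calculation finds a barrier of 33.0 kcal/mol in the gas phase. Acetonitrile raises the barrier by 0.1 kcal/mol in the conductor-like model and leaves it unchanged to the tenth of a kcal/mol in SMD: both count as about the same as in the gas phase. Toluene raises the barrier by 0.1 kcal/mol in the conductor-like model and leaves it unchanged to the tenth of a kcal/mol in SMD: both count as about the same as in the gas phase. In the conductor-like model the barrier comes out about the same in acetonitrile and in toluene: 0.0 kcal/mol apart. By charge is meant the IAO charge. The named atoms are the five chain carbons C5, C1, C3, C6 and C8 and the hydrogen H8: at them H8-C5 forms, H8-C8 breaks, C1-C5 drops to a single bond, C6-C3 drops to a single bond, C3-C1 rises to a double bond and C8-C6 rises to a double bond. Signs aside, the named atoms bear about as much charge at the transition state as at the reactant end of the path. Of every 100 steps computed alike whose named atoms bear about as much charge, signs aside, at the transition state, acetonitrile in the conductor-like model lowers the barrier in 51, leaves it about the same in 33 and raises it in 16: this step is one of the 33 with about the same barrier; in SMD acetonitrile leaves this step's barrier about the same.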